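In `CC(C)(C)[C:4](/[CH:9]=[CH:6]\[CH:8]=[CH:7]\C)=[C:5]=O>>CC(C)(C)[C:4]1=[CH:9][CH:6]=[CH:8][C@H:7](C)[C:5]1=O`, which bonds have to be made and broken, and how far apart do two kinds of calculation put the barrier?

As drawn, from left to right, this step is a six-electron ring closure of a dienylketene to a cyclohexa-2,4-dienone.

Start with the bonds, by their labels. The one bond to make is C5-C7, and no two atoms bonded in the reactant end up unbonded. What has to be given up is a pi bond in three places: C5-C4 drops to a single bond, C9-C6 drops to a single bond, and C8-C7 drops to a single bond. In return, C4-C9 rises to a double bond and C6-C8 rises to a double bond.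

Now the molecules. The reactant is an open chain. C5 is the ketene carbon, double-bonded to oxygen and to C4, and C4 carries a tert-butyl group. The chain runs on through C9 and C6, then C8 and C7, and C7 bears a methyl group and one hydrogen. In the product, the new bond closes a six-membered ring of C4, C9, C6, C8, C7 and C5. C5 is now a ketone carbon, and C7 is a saturated stereocentre bearing the methyl group and the hydrogen.

Counted from the reactant at its lowest located minimum: electronic energies, gas phase, geometries from B3LYP-D3(BJ)/def2-SVP throughout.

10.2 kcal/mol at B3LYP-D3(BJ)/def2-SVP, 12.2 kcal/mol at B3LYP-D3(BJ)/def2-TZVP: this step's barrier moves by +2.0 kcal/mol between the two.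

Among the 127 steps of its class computed alike the median move is +1.3 kcal/mol; between +0.9 kcal/mol and +1.9 kcal/mol lie eight of ten: this step lies over the upper end of that span.

Take what B3LYP-D3(BJ)/def2-SVP gives for the barrier of a next step computed alike, add the class's median, and the result estimates the B3LYP-D3(BJ)/def2-TZVP barrier within an allowance of 0.6 kcal/mol: for eight of ten or more of the counted steps the allowance was enough.

Left as it stands, this step's 10.2 kcal/mol at B3LYP-D3(BJ)/def2-SVP lies 2.0 kcal/mol from its barrier at B3LYP-D3(BJ)/def2-TZVP; the sum with the median, 11.5 kcal/mol, is 0.7 kcal/mol off, outside the allowance.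

This step is one of the 127 steps counted.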